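`c1cncc([C:9]2=[CH:5][CH2:3][C:2](=[O:7])[CH2:1]2)c1`

Two bonds have to break, C3-C2 and C1-C2, and no bond between previously unbonded atoms is made. The reactant is `O=C1CC=C(c2cccnc2)C1`, with labels `c1cncc([C:9]2=[CH:5][CH2:3][C:2](=[O:7])[CH2:1]2)c1`. It holds a five-membered carbon ring built from C1, C2, C3, C5 and C9. C2 is the carbonyl carbon and bears O7; it is flanked by the two methylene groups C1 and C3. On the opposite side of the ring lies the double bond C5-C9, and C9 carries the pyridyl ring. Cutting both bonds to C2 sets the carbonyl unit free as carbon monoxide, `[C-]#[O+]`, and leaves the open chain `C=CC(=C)c1cccnc1`.

The remaining bonds are redrawn to suit. C3-C5 rises to a double bond, C9-C1 rises to a double bond, and C5-C9 drops to a single bond, so that the four carbons left over from the ring become a diene with the pyridyl group still on C9. The bond C2-O7, drawn double in the ketone, is drawn triple in carbon monoxide.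

The two breaking bonds are not equivalent as drawn. C3 is attached to C5, which bears only a hydrogen. C1 is attached to C9, the carbon with the pyridyl group. Several questions are open. Is there one stage of bond change along the path, or are there two? Where in the stretch of bond change does the transition state lie? How long are the two bonds to C2 there, and how high is the barrier?

Two conventions are needed. For the bonding, by bond order is meant the Wiberg bond order in the IAO basis. For the energetics, energies are given in electronic energy at B3LYP-D3(BJ)/def2-SVP in the gas phase, unless something else is named, and a barrier is counted from the minimum at the reactant end of the path.

On the shape of the path, along the path the bonds change in one stage. Each breaking bond has its own midpoint of change: C3-C2 is half changed at 45% of the stretch of the path in which the bonds change, and C1-C2 is half changed at 49% of that stretch.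

The place to look next is the top of the profile, where the carbonyl carbon is still held from both sides. In the calculation, at 51% of the stretch of the path in which the bonds change the electronic energy at B3LYP-D3(BJ)/def2-SVP in the gas phase is 54.7 kcal/mol above the minimum at the reactant end of the path, with C3-C2 at 2.16 Å (bond order 0.39), C1-C2 at 2.06 Å (0.45). As to the saddle point itself, the transition state lies at 52% of the stretch of the path in which the bonds change, and judged by how far the bond changes have come, the transition state is central.

Beyond the top, the thing to watch is what remains between C2 and its two former neighbours as carbon monoxide leaves the chain. On the product side, at 75% of the stretch of the path in which the bonds change the electronic energy at B3LYP-D3(BJ)/def2-SVP in the gas phase is 47.8 kcal/mol above the minimum at the reactant end of the path, with C3-C2 at 2.43 Å (bond order 0.14), C1-C2 at 2.35 Å (0.17).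

What remains is the height of the climb. The path has a 54.7 kcal/mol barrier in electronic energy above the minimum at the reactant end of the path at B3LYP-D3(BJ)/def2-SVP in the gas phase. A single-point energy on the same geometries yields a 56.3 kcal/mol barrier in electronic energy above the minimum at the reactant end of the path at ωB97M-V/def2-TZVP//B3LYP-D3(BJ)/def2-SVP in the gas phase.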